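`CO[B:1](OC)[C@H:6]1[CH:4]=[CH:3][CH:7]=[C:8]1OC`

You have to make B1-C4 and break B1-C6 in this step: `CO[B:1](OC)[C@H:6]1[CH:4]=[CH:3][CH:7]=[C:8]1OC>>CO[B:1](OC)[C@@H:4]1[CH:6]=[C:8](OC)[CH:7]=[CH:3]1`. The step drawn here, read from left to right, is a [1,5]-sigmatropic shift of a boryl group around a cyclopentadiene ring. What do you start from? The reactant is a five-membered carbon ring with one saturated carbon, C6, which bears a hydrogen and the boron atom B1. B1 itself carries two methoxy groups. The ring neighbours of C6 are C4 and C8: C4 bears a hydrogen, C8 a methoxy group. Where are the double bonds? You find them between C4 and C3 and between C7 and C8, and C3 and C7 each bear a hydrogen. In the ring, C4-C3 drops to a single bond, C7-C8 drops to a single bond, C6-C8 rises to a double bond and C3-C7 rises to a double bond. What is new in the product? C4 is now the saturated ring carbon, bearing B1 and a hydrogen, and C6 bears a hydrogen alone. Geometries from B3LYP-D3(BJ)/def2-SVP; on them electronic energies in the gas phase, barriers from the reactant at its lowest located minimum. -0.3 kcal/mol: by so much this step's barrier moves from B3LYP/def2-SVP, 14.9 kcal/mol, to B3LYP-D3(BJ)/def2-SVP, 14.6 kcal/mol. For that change the class's median is 0.0 kcal/mol over 61 steps computed alike; eight of ten lie between -0.9 kcal/mol and +0.8 kcal/mol; this step lies inside that span. A small median move, 0.0 kcal/mol: the allowance is what to mind; the barrier at B3LYP-D3(BJ)/def2-SVP of a next step computed alike is estimated by its barrier at B3LYP/def2-SVP with the class's median added, give or take 0.9 kcal/mol: in the class itself that held for eight of ten or more of the steps. If nothing is added, this step's barrier at B3LYP/def2-SVP is 0.3 kcal/mol off the one at B3LYP-D3(BJ)/def2-SVP; the class's median added gives a sum of 14.9 kcal/mol, 0.3 kcal/mol away: within the allowance. None of the 61 steps counted is this step.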